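In `C1C[N+:8]([O-:7])=[CH:6]C1.C/[CH:2]=[N:3]/C>>C[C@@H:2]1[C@@H:6]2CCC[N:8]2[O:7][N:3]1C`, a methyl group sits on C2 and another on N3, while C6 and N8 are linked through three methylene groups in one ring. As drawn, from left to right, this step is a 1,3-dipolar cycloaddition of a nitrone to an imine. This way round is one of two ways in which these two partners could add; calculation alone does not settle which way such partners take in an experiment. The nitrone `C1C[N+:8]([O-:7])=[CH:6]C1` has a hydrogen on C6 and a double bond from C6 to N8; N8 carries a formal positive charge and bears O7, which carries a formal negative charge. The imine `C/[CH:2]=[N:3]/C` is an open chain with a double bond between C2 and N3, and C2 also bears a hydrogen. Two bonds form: C6-C2 joins the two carbons, and O7-N3 joins the nitrone's oxygen to the imine's nitrogen. C6-N8 drops to a single bond, and C2-N3 drops to a single bond. The product `C[C@@H:2]1[C@@H:6]2CCC[N:8]2[O:7][N:3]1C` is neutral and has two fused rings: the new ring contains C2, C6, N8, O7 and N3, and it shares C6-N8 with the old ring. C2 and C6 are now stereocentres, and O7 now bridges N8 and N3. Counted from the separated molecules: electronic energies, gas phase, geometries from B3LYP-D3(BJ)/def2-SVP throughout. This step's barrier is 27.9 kcal/mol at M06-2X/def2-TZVP and 26.1 kcal/mol at ωB97M-V/def2-TZVP: it moves by -1.8 kcal/mol. In its class the 65 steps computed alike have a median move of -0.7 kcal/mol; between -1.1 kcal/mol and -0.3 kcal/mol fall eight of ten moves: this step lies under the lower end of that span. What carries over to a next step computed alike is the barrier at M06-2X/def2-TZVP plus the class's median, with an allowance of 0.4 kcal/mol, as an estimate of the barrier at ωB97M-V/def2-TZVP: in the class itself that held for eight of ten or more of the steps. Before anything is added, this step's two barriers stand 1.8 kcal/mol apart; the sum with the median is 27.2 kcal/mol, 1.1 kcal/mol the distance left: outside the allowance. This step does not belong to the 65 steps counted.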